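Two bonds are at stake in `C[O:2][C:5][CH2:9]F>>C[O:2]/[CH:5]=[CH:9]/F`: H9-C5 has to form and H9-C9 has to break. As drawn, from left to right, this step is a 1,2-shift of hydrogen in a singlet carbene.

I read the structures before anything else. C5 carries O2 and C9 and has no hydrogen at all. C9 carries the fluorine and two hydrogens, one of them H9. H9 moves across to C5, and C9-C5 rises to a double bond. In the product, C5 bears O2 and the former H9, and C9 keeps the fluorine and one hydrogen.

Now I fix the geometries. The saddle point and the minima on both sides were optimised at B3LYP-D3(BJ)/def2-SVP. Every other level I use is a single point on those geometries.

That leaves me with questions. How high is the barrier at the geometry's own level? What number does each other level put on this same saddle point? What energy separates the two sides? How far does each level stand from the geometry's own?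

I settle the convention now: energies are given in electronic energy at B3LYP-D3(BJ)/def2-SVP in the gas phase, unless something else is named, and a barrier is counted from the reactant at its lowest located minimum.

I begin at the geometry's own level and commit to a barrier in electronic energy above the reactant at its lowest located minimum at B3LYP-D3(BJ)/def2-SVP in the gas phase that comes to 25.6 kcal/mol as my reference. Then I go through the other levels by name. I write down a barrier in electronic energy above the reactant at its lowest located minimum at B3LYP/def2-SVP//B3LYP-D3(BJ)/def2-SVP in the gas phase that comes to 25.6 kcal/mol. The next name brings a barrier in electronic energy above the reactant at its lowest located minimum at PBE0-D3(BJ)/def2-SVP//B3LYP-D3(BJ)/def2-SVP in the gas phase that comes to 23.1 kcal/mol. Two levels share a functional and differ in basis set. One of them yields a barrier in electronic energy above the reactant at its lowest located minimum at M06-2X/6-31G(d)//B3LYP-D3(BJ)/def2-SVP in the gas phase that comes to 26.6 kcal/mol. Its partner yields a barrier in electronic energy above the reactant at its lowest located minimum at M06-2X/6-311+G(d,p)//B3LYP-D3(BJ)/def2-SVP in the gas phase that comes to 25.8 kcal/mol. I close the barriers with a barrier in electronic energy above the reactant at its lowest located minimum at ωB97X-D/def2-TZVP//B3LYP-D3(BJ)/def2-SVP in the gas phase that comes to 25.3 kcal/mol.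

Now the two ends of the step, in the same order. I start with a reaction energy of -45.9 kcal/mol in electronic energy between the separate, relaxed molecules of the two sides at B3LYP-D3(BJ)/def2-SVP in the gas phase. Beside it I note a reaction energy of -45.8 kcal/mol in electronic energy between the separate, relaxed molecules of the two sides at B3LYP/def2-SVP//B3LYP-D3(BJ)/def2-SVP in the gas phase. The next name brings a reaction energy of -47.7 kcal/mol in electronic energy between the separate, relaxed molecules of the two sides at PBE0-D3(BJ)/def2-SVP//B3LYP-D3(BJ)/def2-SVP in the gas phase. The pair with the shared functional brings a reaction energy of -45.8 kcal/mol in electronic energy between the separate, relaxed molecules of the two sides at M06-2X/6-31G(d)//B3LYP-D3(BJ)/def2-SVP in the gas phase. Its second member brings a reaction energy of -44.6 kcal/mol in electronic energy between the separate, relaxed molecules of the two sides at M06-2X/6-311+G(d,p)//B3LYP-D3(BJ)/def2-SVP in the gas phase. I close this list with a reaction energy of -44.8 kcal/mol in electronic energy between the separate, relaxed molecules of the two sides at ωB97X-D/def2-TZVP//B3LYP-D3(BJ)/def2-SVP in the gas phase.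

Last, I set the barriers against my reference, level by level. First the dispersion term: at B3LYP-D3(BJ)/def2-SVP, in electronic energy, the D3(BJ) dispersion term moves the barrier, counted from the reactant at its lowest located minimum, by 0.0 kcal/mol, which counts as about the same. For the next level, in electronic energy in the gas phase, the change from B3LYP-D3(BJ)/def2-SVP to PBE0-D3(BJ)/def2-SVP//B3LYP-D3(BJ)/def2-SVP lowers the barrier, counted from the reactant at its lowest located minimum, by 2.5 kcal/mol. Then the second member of the pair: in electronic energy in the gas phase, the change from B3LYP-D3(BJ)/def2-SVP to M06-2X/6-311+G(d,p)//B3LYP-D3(BJ)/def2-SVP moves the barrier, counted from the reactant at its lowest located minimum, by 0.2 kcal/mol, which counts as about the same. To finish, in electronic energy in the gas phase, the change from B3LYP-D3(BJ)/def2-SVP to ωB97X-D/def2-TZVP//B3LYP-D3(BJ)/def2-SVP moves the barrier, counted from the reactant at its lowest located minimum, by 0.3 kcal/mol, which counts as about the same.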